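`C/[CH:6]=[CH:9]/[CH:2]=[CH2:5].O=C1C=CC(=O)[CH:4]=[C:8]1F`

Both reactions start from a diene that carries a group on C6, one end of the diene. In the methyl member the diene `[CH2:5]=[CH:2]/[CH:9]=[CH:6]/C` has a methyl group there, and in the bromo member the diene `[CH2:5]=[CH:2]/[CH:9]=[CH:6]/Br` has a bromine atom. The partner is the same in both, the fluoroquinone `O=C1C=CC(=O)[C:8](F)=[CH:4]1`, with fluorine on C8 and hydrogen on C4. The other diene end, C5, is a methylene end. Two bonds form, C5-C8 and C6-C4, and the reacting atoms make a ring of six atoms on an exo path. The group that varies stands directly on an atom that gains a bond.

What should that one change do? The forecaster reasoned that a methyl group on C6 would raise the occupied orbital of the diene. It expected this to close the gap to the low empty orbital of the fluoroquinone. Bromine was thought to be a much weaker activator. The forecaster argued that bromine would give a little through its lone pairs but would withdraw strongly through the sigma framework. The forecaster concluded that the methyl member would have the lower barrier, and it guessed a figure for the gap.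

Unless something else is named, an energy here is an electronic energy at ωB97M-V/def2-TZVP on geometries from B3LYP-D3(BJ)/def2-SVP in the gas phase, and a barrier is counted from the separated molecules. On the order of the two members, the blind forecast that the methyl member would have the lower barrier holds: the barrier in electronic energy above the separated molecules at ωB97M-V/def2-TZVP//B3LYP-D3(BJ)/def2-SVP in the gas phase for the methyl member, 15.6 kcal/mol, is lower than that for the bromo member, 19.1 kcal/mol. The blind forecast of 2.0 kcal/mol for the gap by which the methyl member would lie below the other, both barriers taken in electronic energy above the separated molecules at ωB97M-V/def2-TZVP//B3LYP-D3(BJ)/def2-SVP in the gas phase, came out 1.5 kcal/mol too small, which counts as a hit. In the calculation, the barrier in electronic energy above the separated molecules at ωB97M-V/def2-TZVP//B3LYP-D3(BJ)/def2-SVP in the gas phase of the bromo member lies 3.5 kcal/mol above that of the methyl member.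

What happens at the carbon that carries the group? The bond to ask about is C6-C4, the one that closes on C6. C6-C4 at the transition state of the bromo member, 2.32 Å, is shorter than that bond at the transition state of the methyl member, 2.36 Å.

How do the other new bond and the progress of both bonds compare across the pair? Bond orders are Wiberg bond orders in the IAO basis, at B3LYP-D3(BJ)/def2-SVP. The two members are about the same in the C5-C8 distance, the share of its change in bond order that C5-C8 has made and the share of its change in bond order that C6-C4 has made, all at the transition state.

How do the two new bonds stand within one member? C5-C8 at the transition state of the methyl member, 2.11 Å, is shorter than C6-C4, 2.36 Å. C5-C8 at the transition state of the bromo member, 2.14 Å, is shorter than C6-C4, 2.32 Å. As to the place of the saddle point on the path, the transition state is early in both members.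

Where does the step end? In each product C2-C9 rises to a double bond, while C5-C2, C9-C6 and C8-C4 drop to single bonds. The reaction energy in electronic energy between the separate, relaxed molecules of the two sides at ωB97M-V/def2-TZVP//B3LYP-D3(BJ)/def2-SVP in the gas phase for the methyl member, -45.0 kcal/mol, and that for the bromo member, -44.8 kcal/mol, are about the same.

And the barriers at the level of the geometries? The barrier in electronic energy above the separated molecules at B3LYP-D3(BJ)/def2-SVP in the gas phase for the methyl member, 8.8 kcal/mol, is lower than that for the bromo member, 12.6 kcal/mol.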